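I start with the drawing: `C[C:4](C)=[S+:6][O-:7].CC[C:8]#[CH:5]>>CC[C:8]1=[CH:5][O:7][S:6][C:4]1(C)C`. On the left, C4 carries two methyl groups and a double bond to S6. S6 bears the formal positive charge. O7 is bonded to S6 and bears the formal negative charge. On the right stands a terminal alkyne. C8 carries an ethyl group. C5 carries one hydrogen. C8 and C5 share a triple bond. That settles the groups.

The step drawn here, read from left to right, is a 1,3-dipolar cycloaddition of a sulfine (a thiocarbonyl oxide) to an alkyne.

Now the bonds. Two bonds form: C4-C8 and O7-C5. Each new bond joins one end of the chain C4, S6, O7 to one end of the triple bond. C4 meets C8, the carbon with the ethyl group. O7 meets C5, the carbon with the hydrogen. I check the valences on the right of the drawing. C4 holds its two methyl groups, S6 and C8. C8 holds its ethyl group, C4 and C5. C5 holds its hydrogen, C8 and O7. O7 links C5 to S6. Walking round, I go from C4 to C8, to C5, to O7, to S6 and back to C4. The ring in the product has five atoms. C4-S6 drops to a single bond. C8-C5 drops to a double bond. The formal charges are gone in the product.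

So much for the drawing. Two things remain open for me: where the transition state lies and how high it stands. I fix my terms now. Energies are given in electronic energy at B3LYP-D3(BJ)/def2-SVP in the gas phase, unless something else is named, and a barrier is counted from the complex of the two partners. Charges are IAO charges and bond orders are Wiberg bond orders in the IAO basis. Along the path the bonds change in one stage.

Now I watch C4-C8 and O7-C5. At 24% of the stretch of the path in which the bonds change the electronic energy at B3LYP-D3(BJ)/def2-SVP in the gas phase is 20.6 kcal/mol above the complex of the two partners, with C4-C8 at 2.45 Å (bond order 0.17), O7-C5 at 2.22 Å (0.19).

Where does the transition state lie? The transition state lies at 37% of the stretch of the path in which the bonds change.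

How high is the barrier? The calculation gives a barrier of 23.0 kcal/mol in electronic energy above the complex of the two partners at B3LYP-D3(BJ)/def2-SVP in the gas phase. Beside that stands a barrier of 30.3 kcal/mol in electronic energy above the complex of the two partners at ωB97M-V/def2-TZVP//B3LYP-D3(BJ)/def2-SVP in the gas phase.

How far have the two forming bonds come at that point? The two forming bonds have made 31% of their change in bond order at the transition state, on average: by that measure (under 40% early, over 60% late) it is early; where it lies on the way, in per cent of the stretch, is another measure.

Next I look at C4 and C8, then at O7 and C5. At 76% of the stretch of the path in which the bonds change the electronic energy at B3LYP-D3(BJ)/def2-SVP in the gas phase is 6.2 kcal/mol below the complex of the two partners, with C4-C8 at 1.89 Å (bond order 0.80), O7-C5 at 1.64 Å (0.86). The point at 76% of that stretch is not the path's end: its energy stands 43.8 kcal/mol above the minimum at the product end of the path. The step has a reaction energy in electronic energy between the minima at the two ends of the path at B3LYP-D3(BJ)/def2-SVP in the gas phase that comes to -50.0 kcal/mol. A basis as small as def2-SVP describes oxidised sulfur poorly. On the same geometries the more reliable ωB97M-V/def2-TZVP gives this step a reaction energy of -41.2 kcal/mol.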